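Look at the drawing before anything else. The diene `CC(=O)O/[CH:8]=[CH:9]/[C:3](C)=[CH2:4]` carries an acetoxy group on its end carbon C8 and a methyl group on the inner carbon C3, and its other end, C4, is a plain methylene. C9 sits between C8 and C3 with one hydrogen on it. The partner is the alkyne `O=[N+]([O-])[C:5]#[C:1]C(F)(F)F`, with a nitro group on C5 and a trifluoromethyl group on C1. Each alkyne carbon carries just that one group.

The diene ends C4 and C8 have to meet the alkyne carbons C1 and C5, and there are two ways to line them up. Path 2 is drawn as `CC(=O)O/[CH:8]=[CH:9]/[C:3](C)=[CH2:4].O=[N+]([O-])[C:5]#[C:1]C(F)(F)F>>CC(=O)O[C@@H:8]1[CH:9]=[C:3](C)[CH2:4][C:1](C(F)(F)F)=[C:5]1[N+](=O)[O-]`: C4-C1 forms and C8-C5 forms. Path 1 is drawn as `CC(=O)O/[CH:8]=[CH:9]/[C:3](C)=[CH2:4].O=[N+]([O-])[C:5]#[C:1]C(F)(F)F>>CC(=O)O[C@H:8]1[CH:9]=[C:3](C)[CH2:4][C:5]([N+](=O)[O-])=[C:1]1C(F)(F)F`: C4-C5 forms and C8-C1 forms. On both paths a six-membered ring closes, C4-C3 and C9-C8 drop to single bonds, C1-C5 drops from a triple to a double bond, and C3-C9 rises to a double bond. The drawn products differ in placement: path 2 puts the nitro group on the ring carbon next to the acetoxy carbon C8, and path 1 puts the trifluoromethyl group there.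

Which pairing should come easier, judging by the structures alone? The forecaster reasoned that the acetoxy group and the methyl group would both push electron density onto C4. The forecaster concluded that C4 would be the most nucleophilic end of the diene. The forecaster argued that the nitro group would make C1 the most electrophilic alkyne carbon. It thought that the trifluoromethyl group would not compete with this pull. The forecaster reasoned that path 1 would mismatch the two partners. The forecaster thought that path 1 would put the trifluoromethyl group beside the acetoxy-bearing carbon, and that this would be harder to accommodate than the nitro group there. The forecaster expected that path 2 would have the lower barrier, and it guessed a definite size for the gap.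

The level is ωB97M-V/def2-TZVP//B3LYP-D3(BJ)/def2-SVP in the gas phase, the energies are given in electronic energy and a barrier is counted from the separated molecules, unless something else is named. The blind forecast that path 2 would have the lower barrier holds: the barrier in electronic energy above the separated molecules at ωB97M-V/def2-TZVP//B3LYP-D3(BJ)/def2-SVP in the gas phase on path 2, 5.0 kcal/mol, is lower than that on path 1, 6.7 kcal/mol. Turning to the size of the gap, the blind forecast of 3.0 kcal/mol for the gap by which path 2 would lie below the other, both barriers taken in electronic energy above the separated molecules at ωB97M-V/def2-TZVP//B3LYP-D3(BJ)/def2-SVP in the gas phase, came out 1.3 kcal/mol too large, which counts as a hit.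

Now to the saddle points, where the reacting atoms form a ring of six atoms on each path. The pair to measure each time is the bond from C4 and the bond from C8. In the optimised structures, C4-C1 at the transition state of path 2, 2.22 Å, is shorter than C8-C5, 2.79 Å. On the other route, C4-C5 at the transition state of path 1, 2.24 Å, is shorter than C8-C1, 2.60 Å.

With those distances in hand, back to the fork itself. Path 2 is favoured over path 1, of the paths computed, and the barrier in electronic energy above the separated molecules at ωB97M-V/def2-TZVP//B3LYP-D3(BJ)/def2-SVP in the gas phase of path 1 lies 1.7 kcal/mol above that of path 2.

How far along are the new bonds at these two saddle points? For this question, bond orders are Wiberg bond orders in the IAO basis, at B3LYP-D3(BJ)/def2-SVP. In the calculation, the mean share of their change in bond order that the two forming bonds have made at the transition state of path 2, 17%, and that at the transition state of path 1, 20%, are about the same. Placed on the whole path, the transition state is early in both paths.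

How evenly do the two new bonds form on each path? The synchronicity at the transition state of path 1, 0.74, is larger than that at the transition state of path 2, 0.41. Seen bond by bond, at the transition state of path 2, C8-C5 is less advanced than C4-C1.

The products carry the nitro group and the trifluoromethyl group on swapped ring carbons. For the overall change, the reaction energy in electronic energy between the separate, relaxed molecules of the two sides at ωB97M-V/def2-TZVP//B3LYP-D3(BJ)/def2-SVP in the gas phase on path 2, -85.5 kcal/mol, and that on path 1, -85.4 kcal/mol, are about the same.

Finally, the barrier in electronic energy above the separated molecules at B3LYP-D3(BJ)/def2-SVP in the gas phase on path 2, -3.3 kcal/mol, is lower than that on path 1, 0.4 kcal/mol.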